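Straight from the drawing: `C[C:2](C)=[N+:5](Cc1ccccc1)[BH3-:6]>>C[CH:2](C)[N:5](Cc1ccccc1)[BH2:6]`. C2, the imine carbon, bears two methyl groups. N5, its neighbour, bears a benzyl group, which is a methylene joined to a phenyl ring, and its third neighbour is B6. B6 bears three hydrogens, and H6 is the one that moves. The reactant is the adduct of borane with the imine of acetone and benzylamine: N5 is bonded to C2 by a double bond and to B6 by a single bond, with a formal positive charge on N5 and a formal negative charge on B6. As drawn, the path from H6 to C2 runs through B6 and N5. In this step H6 goes from boron to the imine carbon: the H6-C2 bond forms, the B6-H6 bond breaks, and C2-N5 drops to a single bond. The product is a neutral aminoborane. C2 now bears the former H6 and belongs to an isopropyl group on N5, B6 bears two hydrogens, and N5 and B6 carry no formal charge.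

Of this reaction's class 57 reactions are computed by us and summarised on a card (the numbers of one class's reactions, counted together); each is, as drawn, a hydride shift from boron to carbon in the Lewis adduct of a borane and an imine; without exception they start from the adduct of borane, dimethylborane, or another borane with a hydrogen on boron, and the N-methylimine of cyclobutanone, an imine of formaldehyde, an imine of acetone, or an N-methyl ketimine with two identical carbon groups on the imine carbon, and have their barrier counted from that adduct, not from the free reactants. All energies here are electronic, at ωB97M-V/def2-TZVP//B3LYP-D3(BJ)/def2-SVP in the gas phase, and a barrier is measured from the minimum at the reactant end of the path. On the card the middle eight tenths of the barriers run from 20.9 kcal/mol to 28.8 kcal/mol, around a median of 25.1 kcal/mol. With each member left out in turn, the median of the others misses its barrier by 2.6 kcal/mol on the mean and comes within two kcal/mol for 49% of them. The other members' median gives this reaction 25.1 kcal/mol. Computed, this reaction's barrier comes to 24.9 kcal/mol. Among the card's barriers this one lies inside the span that holds eight of ten. By 0.2 kcal/mol the estimate is too high: a miss smaller than the card's mean error, 2.6 kcal/mol. At the saddle point, the card has H6-C2 between 1.88 Å and 1.99 Å in eight of ten reactions and estimates 1.93 Å; calculated: 1.89 Å; the card has B6-H6 between 1.25 Å and 1.27 Å in eight of ten reactions and estimates 1.26 Å; calculated: 1.26 Å.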